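`[CH:4]#[N+:5][CH2-:2].C[C:9]#[C:6]c1cccc([N+](=O)[O-])c1>>C[C:9]1=[C:6](c2cccc([N+](=O)[O-])c2)[CH:4]=[N:5][CH2:2]1`

`C[C:4]#[N+:5][CH2-:2].C[C:9]#[C:6]c1cccc([N+](=O)[O-])c1>>C[C:4]1=[N:5][CH2:2][C:9](C)=[C:6]1c1cccc([N+](=O)[O-])c1`

The two reactions shown share their class: either one, taken from left to right as drawn, is a 1,3-dipolar cycloaddition of a nitrile ylide to an alkyne.

One group separates the two reactions: C4 bears a hydrogen atom in the hydrogen member and a methyl group in the methyl member. On the left-hand side of each member stand two molecules. One is the nitrile ylide, a chain of C4, N5 and C2 with a carbon-nitrogen triple bond at its C4 end, a positive formal charge on N5 and a negative formal charge on the methylene end, C2. The other is the alkyne, identical in both members, with C6-C9 as its triple bond; C9 bears a methyl group, and C6 bears a phenyl ring with a nitro group in the meta position. On the right-hand side of each member stands one molecule, a five-membered ring of C2, N5, C4, C6 and C9. Two bonds are present on the right-hand side that are absent on the left: C4-C6 and C2-C9 form. Neither member loses a connection between two atoms as drawn: C6-C9 is a double bond in the ring, the carbon-nitrogen triple bond is a double bond there, and both formal charges are gone. The changed group stands directly on C4, an atom whose bonds change, on both sides: at the end of the ylide chain on the left, and on the right on the ring carbon joined to C6 and double-bonded to N5.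

Two reaction energies within 1.0 kcal/mol of each other are too close to call; otherwise the more negative one is named as the lower; for both members the reaction energy is taken between the separate, relaxed molecules of the two sides, right-hand side less left-hand side; only the level changes; the reaction energies stay electronic and in the gas phase; the same structures, those optimised at B3LYP-D3(BJ)/def2-SVP, are used at both levels.

Taken at B3LYP-D3(BJ)/def2-SVP, the reaction energy is -89.6 kcal/mol in the hydrogen member's case and -90.3 kcal/mol in the methyl member's; neither is named as the lower, since 0.7 kcal/mol is too close to call.

At ωB97M-V/def2-TZVP, -93.5 kcal/mol is computed as the reaction energy of the hydrogen member, -95.1 kcal/mol as that of the methyl member; the difference comes to 1.6 kcal/mol, and the lower value belongs to the methyl member.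

On paper, the methyl member's reaction forwards and the hydrogen member's backwards add up to an exchange, whose energy is the methyl member's reaction energy less the hydrogen member's.

The hydrogen member's reaction energy shifts by -3.9 kcal/mol between B3LYP-D3(BJ)/def2-SVP and ωB97M-V/def2-TZVP; the methyl member's shifts by -4.8 kcal/mol; the difference reads -0.7 kcal/mol at B3LYP-D3(BJ)/def2-SVP and -1.6 kcal/mol at ωB97M-V/def2-TZVP and so changes by 0.9 kcal/mol.

The count for this class covers 175 pairs built from 187 reactions: this change of level shifts a reaction energy by 2.7 kcal/mol and the difference within a pair by 0.3 kcal/mol, median sizes; in eight pairs out of ten the difference changes by at most 0.8 kcal/mol; 99 pairs can be ranked at B3LYP-D3(BJ)/def2-SVP, and at ωB97M-V/def2-TZVP the ranking is unchanged in 86, reversed in none and lost, as too close, in 13; the pairs counted for the class include this pair.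

Given a further pair from this class, estimate the difference at ωB97M-V/def2-TZVP by the one at B3LYP-D3(BJ)/def2-SVP; eight times out of ten the two lie within 0.8 kcal/mol; the lower member stays the lower in 86 of 99 pairs that can be ranked; single reaction energies are shifted at least twice as much, 2.7 kcal/mol against 0.3 kcal/mol in the median; the accuracy of either level is not what these counts test.

Held against that rule, this pair's difference changes by 0.9 kcal/mol, outside the rule's 0.8 kcal/mol; no ranking can be given at B3LYP-D3(BJ)/def2-SVP; at ωB97M-V/def2-TZVP the methyl member is the lower.

How often such an estimate holds was counted on some computed cases of the class; for further cases it may hold less often.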